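What the forecaster had before it was the drawn reaction `N[CH:9]1[CH2:3][NH:4][CH:7]1O>>N/[CH:9]=[CH:7]\O.[NH:4]=[CH2:3]`, the list of bonds that change, and the method by which the answer was to be obtained; no energy, length or bond order of the path was available to it. The reactant `N[CH:9]1[CH2:3][NH:4][CH:7]1O` is a ring of four atoms, three carbons and one nitrogen. C9 bears an amino group, C7 bears a hydroxyl group, C3 is a methylene carbon, and N4 is the ring nitrogen with its one hydrogen. On going to the products the ring falls apart into two pieces: C9-C3 breaks and C7-N4 breaks. C7-C9 rises to a double bond in `N/C=C\O`. C3-N4 rises to a double bond in `C=N`. All of this can be read from the drawings, and it fixes the questions that remained open: how high the barrier is, how long each of the two breaking bonds has become at the saddle point, and where along the path that saddle point lies.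

The forecaster reasoned that a saturated ring of this size should not open with both bonds stretching evenly, and it expected a transition state with separated charges. It argued that positive charge at C9 would be supported by the amino nitrogen next to it and, mistakenly, that negative charge at C3 would be passed on to N4, which as a saturated amine nitrogen cannot take up that charge by resonance. The alternative was thought to be the poorer one, since a cation at C7 would rest on the hydroxyl oxygen alone. From this the forecaster inferred that C9-C3 should be the more stretched of the two bonds at the saddle point, and that C7-N4 would be elongated to a lesser degree. For the energy, the forecaster expected a demanding step whose cost would be reduced by the two heteroatom substituents and by the opening of the small ring. It judged that the products would be reasonably stable, so that the reaction should be close to thermoneutral. The forecaster concluded that the saddle point would therefore sit midway along the path.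

The geometry comes first. The optimised reactant has C9-C3 measuring 1.55 Å at the reactant end of the path and C7-N4 measuring 1.45 Å. At the saddle point, where the reacting atoms form a ring of four atoms, the carbon-carbon bond is found with C9-C3 measuring 1.97 Å at the transition state. On this distance, the forecast of 2.15 Å for C9-C3 is 0.18 Å longer than the calculated value. The carbon-nitrogen bond appears there with C7-N4 measuring 2.17 Å. The forecast of 1.85 Å for C7-N4 is 0.32 Å shorter than the calculated value.

Lengths alone do not say how much bonding remains, and for that a definition is needed: by bond order is meant the Wiberg bond order in the IAO basis, by charge the IAO charge, at B3LYP-D3(BJ)/def2-SVP. In these terms, the bond order of C9-C3 at the transition state, 0.45, is larger than that of C7-N4, 0.25. The two bonds that stay in the fragments show a bond order of 1.16 for C7-C9 at the transition state and a bond order of 1.31 for C3-N4. Expressed as progress, C9-C3 has covered 53% of the way to its product bond order, and C7-N4 has covered 76% of the way to its product bond order. The same analysis assigns a synchronicity of 0.83 at the transition state, and the path has a single stage. For the pair, the two breaking bonds have made 65% of their change in bond order on average at the transition state. Regarding the place of the saddle point on the path, the blind forecast that the transition state would be central does not hold: the saddle point is late.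

The charges on the ring atoms can be followed in the same scheme. N4 carries -0.43 e on N4 at the reactant end of the path and -0.67 e on N4 at the transition state. For C7 the values are 0.16 e on C7 at the reactant end of the path and 0.26 e on C7 at the transition state. C9 goes from 0.00 e on C9 at the reactant end of the path to -0.18 e on C9 at the transition state. The forecaster's expectation of positive charge at C9 does not hold. What these values show is limited to the two points at which they were evaluated.

There remain the energies, for which a convention has to be stated: barriers are counted from the minimum at the reactant end of the path; unless something else is named they are given in electronic energy, in the gas phase, at ωB97M-V/def2-TZVP//B3LYP-D3(BJ)/def2-SVP. For the step as a whole the calculation finds a reaction energy of 10.2 kcal/mol in electronic energy between the minima at the two ends of the path at ωB97M-V/def2-TZVP//B3LYP-D3(BJ)/def2-SVP in the gas phase. At this level and on this measure, the step is more uphill than the nearly thermoneutral one that was forecast. The climb to the saddle point comes out as a barrier of 77.6 kcal/mol in electronic energy above the minimum at the reactant end of the path at ωB97M-V/def2-TZVP//B3LYP-D3(BJ)/def2-SVP in the gas phase. Set against this number, the blind forecast of 42.0 kcal/mol for the barrier in electronic energy above the minimum at the reactant end of the path at ωB97M-V/def2-TZVP//B3LYP-D3(BJ)/def2-SVP in the gas phase lies 35.6 kcal/mol under the calculated value.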